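I start with what the forecaster could see. It had the two structures, the bonds that change, the chair shape, the level and the medium. It had no energy, no length and no bond order from any calculation.

Let me look at the same drawing. The reactant is `CN(C)[C:5]([O:9][C@H:8](C(N)=O)[CH:4]=[CH2:7])=[CH2:2]`. The product is `CN(C)[C:5](=[O:9])[CH2:2][CH2:7]/[CH:4]=[CH:8]\C(N)=O`. C5 carries the dimethylamino group, O9 and the methylene end C2. O9 is tied to C8. C8 carries the primary amide group and the vinyl unit of C4 and C7. I trace the changes. C2-C7 forms. O9-C8 breaks. C5-O9 rises to a double bond. C8-C4 rises to a double bond. C2-C5 drops to a single bond. C4-C7 drops to a single bond. The reacting atoms form a ring of six atoms at the transition state, a chair.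

Now the forecaster's reasoning. The forecaster reasoned that the dimethylamino group on C5 would feed electron density into the enol ether part. It thought that this would steady positive character at C5 as the carbon-oxygen bond stretches, and that the amide carbonyl to come would be very stable. From that it expected a barrier below that of a plain allyl vinyl ether. The forecaster pictured a saddle point in which the breaking carbon-oxygen bond would be only moderately stretched, while the forming carbon-carbon bond would still be long. The forecaster judged that the reaction would release a lot of energy. It expected the bonds to stand far from their product values, so it expected an early transition state.

I turn to the optimised saddle point. It carries a single imaginary frequency of 491i cm-1, and the path runs in one stage. I take the forming bond. The optimised structure has C2-C7 at 2.48 Å at the transition state. On this distance, the forecast of 2.45 Å for C2-C7 was 0.03 Å too short, which counts as a hit. For scale, the path ends with C2-C7 at 1.55 Å at the product end of the path.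

Next the breaking bond. It begins as O9-C8 at 1.44 Å at the reactant end of the path. At the top I find O9-C8 at 1.80 Å at the transition state. The forecast of 2.05 Å for O9-C8 was 0.25 Å too long.

How far have the bonds come? A convention is needed here: bond orders are Wiberg bond orders in the IAO basis and charges are IAO charges, at B3LYP-D3(BJ)/def2-SVP. By that count, C2-C7 has covered 26% of the way to its product bond order at the transition state, and O9-C8 has covered 43% of the way to its product bond order. I note that on average the two forming and breaking bonds stand at 35% of their change in bond order. As to where the saddle point lies, the blind forecast that the transition state would be early holds: the saddle point is early.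

Now the energies. The convention comes in here: unless something else is named, an energy here is an electronic energy at M06-2X/def2-TZVP on geometries from B3LYP-D3(BJ)/def2-SVP in the gas phase, and a barrier is counted from the reactant at its lowest located minimum. From one side to the other the calculation gives a -34.3 kcal/mol reaction energy in electronic energy between the separate, relaxed molecules of the two sides at M06-2X/def2-TZVP//B3LYP-D3(BJ)/def2-SVP in the gas phase. Then the height of the climb. Other functionals give their own values, among them a 22.0 kcal/mol barrier in electronic energy above the reactant at its lowest located minimum at B3LYP-D3(BJ)/def2-TZVP//B3LYP-D3(BJ)/def2-SVP in the gas phase. Another is a 23.6 kcal/mol barrier in electronic energy above the reactant at its lowest located minimum at PBE0-D3(BJ)/def2-SVP//B3LYP-D3(BJ)/def2-SVP in the gas phase. The value I keep is a 28.9 kcal/mol barrier in electronic energy above the reactant at its lowest located minimum at M06-2X/def2-TZVP//B3LYP-D3(BJ)/def2-SVP in the gas phase. Regarding that height, the blind forecast of 22.0 kcal/mol for the barrier in electronic energy above the reactant at its lowest located minimum at M06-2X/def2-TZVP//B3LYP-D3(BJ)/def2-SVP in the gas phase was 6.9 kcal/mol too low.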